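`[CH3:8][c:6]1[c:5]([cH:10]c(-c2[nH]c(C)c(n2)C)cc1)-[c:1]1[c:4]([CH3:7])ccc[c:3]1[CH3:2]`

The part that moves in this molecule is the single bond C5-C1, which joins two six-membered rings: `[CH3:8][c:6]1[c:5]([cH:10]c(-c2[nH]c(C)c(n2)C)cc1)-[c:1]1[c:4]([CH3:7])ccc[c:3]1[CH3:2]`. No bond forms or breaks: this is a turn around the bond between two aromatic rings, through the flat form. Next to the axis, C4 bears a methyl group, C3 bears a methyl group, C6 bears a methyl group and C10 bears a hydrogen. The rest of the molecule is a passenger on this turn: an imidazole with two methyl groups of its own sits on the ring that holds C5, attached at the atom beside C10, and the ring that holds C1 carries nothing else. Both energies and geometries were obtained with a neural network potential, OrbMol v2. The forecast came first, written from the drawing alone, and the calculation followed.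

The forecaster read the drawing as a biaryl crowded at three of the four positions beside the axis, with the imidazole too remote to act as anything but a mild electronic influence. The rings were taken to sit almost at right angles at the start, as conjugation across the bond was worth little next to the methyl contacts that any approach to planarity brought on, and the lopsided second ring was thought to tilt them just short of a true right angle. Either direction of passage seemed to lead to the same kind of flat form, with methyl against methyl on one side and hydrogen against methyl on the other, and no route avoided the worse contact. The barrier was then built by adding contributions, the methyl against methyl contact counting as far dearer than the hydrogen against methyl one, even after the rings bowed, the outer bonds splayed, the central bond stretched and the methyl hydrogens turned to mesh. Some of that cost was thought to be repaid by conjugation regained in the flat form, and a strong buckle was pictured, carrying the C3 and C6 methyls to opposite faces. The sum pointed to a firmly held, atropisomer-like axis.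

How far do the rings turn on the way through? At the outset the angle between the two ring planes is about 90°, at the top 12°, at the finish about 90°. The forecast of 88° for the twist at the start was about 2° too narrow. In the flat form C6 lines up with C3, and C10 with C4. Each edge of the molecule then has its own contact to read. Where C6 passes C3, H8···H2 closes to 1.97 Å at the top. Where C10 passes C4, the nearest approach is H10···H7 at 1.93 Å. At the top the torsion C6-C5-C1-C4 comes to 172°. What does the joining bond do along the way? C5-C1 measures 1.52 Å at the top, against 1.49 Å at the outset and 1.49 Å at the finish. The angle C5-C1-C3 is 120° at the outset, 127° at the top and 120° at the finish. And what does the passage cost? Counting starts at the starting form, in gas-phase electronic energy. The path runs through a saddle point 38.6 kcal/mol above the start. A single initial conformer lies behind the barrier. The guess for the barrier, 31.0 kcal/mol, proved 7.6 kcal/mol too low. The potential imitates ωB97M-V in def2-TZVPD. The end minus the start comes to 0.0 kcal/mol, and the two count as level. A turn in the opposite sense is equivalent in the drawing, as one ring is symmetric about the axis, and was not computed.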